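In `C[N+:8](C)([O-:2])[CH2:7][C:6]#[C:5]c1ccc(C#N)cc1>>C[N:8](C)[O:2][C:5](c1ccc(C#N)cc1)=[C:6]=[CH2:7]`, C5-O2 has to be made and C7-N8 has to be broken: what changes at the reacting atoms, and what margin does the barrier of this step call for on a further step of its class?

The step drawn here, read from left to right, is a [2,3] shift of propargylamine N-oxides to O-allenyl hydroxylamines.

The reactant is an amine oxide. N8 carries two methyl groups, O2 and the methylene carbon C7; as drawn, N8 bears a formal positive charge and O2 a formal negative charge. C7 carries two hydrogens and links N8 to C6. C6 is joined to C5 by a triple bond, and C5 carries a benzene ring with a cyano group para to C5. The atoms O2, N8, C7, C6 and C5 make an open chain, and the new bond joins the two ends of that chain. O2 attaches to C5, the alkyne carbon that bears the aryl ring, as C5-O2 forms. At the other side of the chain, C7-N8 breaks and C7 parts from the nitrogen. Between these two sites, C6-C7 rises to a double bond and C5-C6 drops to a double bond. The product is an allene with C7 as its methylene end. C6, the middle carbon of the allene, bears its two double bonds and no further group. C5 now bears O2 and the aryl ring, and N8, neutral as drawn, now bears O2 and its two methyl groups.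

Both barriers count from the reactant at its lowest located minimum, at B3LYP-D3(BJ)/def2-SVP, with geometries and harmonic frequencies of that level, as an ideal gas at 298.15 K and 1 atm; in this class one molecule passes through the saddle point. The Gibbs free energy of activation is the electronic barrier plus the changes in zero-point energy and thermal enthalpy, plus the entropy term, which is minus the temperature times the change in entropy. -1.8 kcal/mol: that is the correction of this step, whose barrier is 11.2 kcal/mol in electronic energy and 9.4 kcal/mol in free energy. By itself the entropy term is -0.1 kcal/mol: on one molecule's way to the saddle point, translation and nearly all rotation stay as they were. Four in five corrections among 36 counted steps of this class fall between -2.1 kcal/mol and -0.8 kcal/mol; the median is -1.8 kcal/mol; the step told here lies inside that range. With 1.8 kcal/mol taken off, the electronic barrier met the barrier in free energy within 1.0 kcal/mol in at least four of five counted steps; the same serves for a further step of the class. 11.2 kcal/mol less 1.8 kcal/mol leaves 9.4 kcal/mol; computed: 9.4 kcal/mol; the gap, 0.0 kcal/mol, lies inside the margin.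

How often such an estimate holds was counted on some computed cases of the class; for further cases it may hold less often.

B3LYP-D3(BJ)/def2-SVP puts this step's electronic barrier too low: on the same geometries ωB97M-V/def2-TZVP gives 20.0 kcal/mol.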